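Chlorine on one bridgehead, a thienyl group on the carbon next to it, a hydrogen on the other bridgehead: those are the groups round the reacting atoms in `O=[C:6]1[O:4][C@H:10]2[CH:7]=[CH:1][C@:3]1(Cl)[C:8](c1cccs1)=[CH:2]2>>O=[C:6]=[O:4].Cl[c:3]1[cH:1][cH:7][cH:10][cH:2][c:8]1-c1cccs1`. The step drawn here, read from left to right, is a retro-Diels-Alder loss of carbon dioxide from the bicyclic adduct of a 2-pyrone and an alkyne.

The reactant is a bicycle with C3 and C10 as bridgeheads and three two-atom bridges between them, and each ring of the bicycle has six atoms. The lactone bridge is C6 and O4: C6 is the carbonyl carbon, bonded to C3, and O4 is the ring oxygen, bonded to C10. The second bridge is C1 and C7, joined by a double bond, with one hydrogen on each. The third is C8 and C2, also joined by a double bond; C8 carries the thienyl group, attached through the thiophene carbon next to sulfur, and C2 carries one hydrogen. C3 has no hydrogen: its four neighbours are chlorine, C1, C6 and C8. C10 has hydrogen, O4, C7 and C2.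

Two bonds break, C3-C6 and C10-O4. That frees C6 and O4 as carbon dioxide, and O4-C6, single in the reactant, rises to a double bond. The six remaining bicycle carbons make a new benzene ring: C3-C1, C3-C8, C7-C10 and C10-C2 gain double-bond character, and the double bonds C1-C7 and C8-C2 become ring bonds. C3 now bears chlorine as its one substituent, and C10 its hydrogen.

Gas phase, electronic energies, barriers from the reactant at its lowest located minimum; the geometries come from B3LYP-D3(BJ)/def2-SVP. The barrier of this step: 18.3 kcal/mol at M06-2X/def2-TZVP; 18.1 kcal/mol at ωB97M-V/def2-TZVP; the move, -0.2 kcal/mol. The 357 steps of its class computed alike show -0.4 kcal/mol in the median for that change, eight of ten between -0.7 kcal/mol and -0.1 kcal/mol: this step lies inside that span. For a next step of this class computed alike, add the class's median to its barrier at M06-2X/def2-TZVP and allow 0.3 kcal/mol either way for the barrier at ωB97M-V/def2-TZVP: eight of ten or more of the counted steps lay inside. If nothing is added, this step's barrier at M06-2X/def2-TZVP is 0.2 kcal/mol off the one at ωB97M-V/def2-TZVP; adding the median gives 17.9 kcal/mol and leaves 0.2 kcal/mol: within the allowance. The 357 steps counted include this step.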